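Let's start at the reactant end of the path, where every bond is still as drawn, and put the whole reaction in front of you: `COC(=O)C[C:5]#[N+:4][S-:2].CO[CH:1]=[CH2:9]>>COC(=O)C[C:5]1=[N:4][S:2][CH2:9][C@@H:1]1OC`. Take the left-hand partner, `COC(=O)C[C:5]#[N+:4][S-:2]`. An ester group stands at one end, a methylene carbon links it to C5, and C5 is triple-bonded to N4. N4 carries a formal positive charge, and the terminal S2 carries a formal negative charge. Now take the other partner, `CO[CH:1]=[CH2:9]`. A methoxy group stands on C1, and C1 is double-bonded to C9, a methylene end.

Look to the right of the arrow, at `COC(=O)C[C:5]1=[N:4][S:2][CH2:9][C@@H:1]1OC`. The product holds a five-membered ring. Walk round it and you pass C5, N4, S2, C9 and C1, then return to C5. The methoxy group has stayed on C1, and the side chain with the ester group has stayed on C5. The formal charges on N4 and S2 are gone.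

Which bonds must change? C5-C1 is a new bond, and S2-C9 is a new bond. C5-N4 drops to a double bond, and C1-C9 drops to a single bond. The step drawn here, read from left to right, is a 1,3-dipolar cycloaddition of a nitrile sulfide to an alkene.

The structures tell you what must change, and they leave open how high the barrier is and where the transition state lies. You need two conventions for what comes next. Barriers are counted from the complex of the two partners; unless something else is named they are given in electronic energy, in the gas phase, at B3LYP-D3(BJ)/def2-SVP. Charges are IAO charges and bond orders are Wiberg bond orders in the IAO basis.

Start with the distances between C5 and C1 and between S2 and C9. 24% into the stretch of the path in which the bonds change, the electronic energy at B3LYP-D3(BJ)/def2-SVP in the gas phase stands at 14.5 kcal/mol above the complex of the two partners; C5-C1 is 2.35 Å long (bond order 0.17), S2-C9 is 2.78 Å long (0.17).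

Where does the transition state lie? The transition state lies at 37% of the stretch of the path in which the bonds change. Judged by how far the bond changes have come, the transition state is early.

How high is the climb that joins C5 to C1 and S2 to C9? The calculation finds a barrier in electronic energy above the complex of the two partners at B3LYP-D3(BJ)/def2-SVP in the gas phase that comes to 15.9 kcal/mol. Right beside it stands a barrier in electronic energy above the complex of the two partners at ωB97M-V/def2-TZVP//B3LYP-D3(BJ)/def2-SVP in the gas phase that comes to 19.4 kcal/mol.

In how many stages does the path run? The path runs in one stage.

Where does each of the two new bonds reach its midpoint? C5-C1 is half changed at 48% of the stretch of the path in which the bonds change, and S2-C9 is half changed at 51% of that stretch.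

Now read C5-C1 and S2-C9 once more. 96% into the stretch of the path in which the bonds change, the electronic energy at B3LYP-D3(BJ)/def2-SVP in the gas phase stands at 18.8 kcal/mol below the complex of the two partners; C5-C1 is 1.57 Å long (bond order 0.93), S2-C9 is 2.16 Å long (0.88). The point at 96% of that stretch is not the path's end: its energy stands 13.7 kcal/mol above the minimum at the product end of the path. For the step as drawn, the calculation gives a -32.5 kcal/mol reaction energy in electronic energy between the minima at the two ends of the path at B3LYP-D3(BJ)/def2-SVP in the gas phase. With the geometries unchanged, a better level, ωB97M-V/def2-TZVP, gives this step a reaction energy of -41.6 kcal/mol.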